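I begin with what the forecaster could see, and what not. It saw the drawn structures, the list of changing bonds and the questions. It saw no number from any calculation.

I lay out the structures myself. One reactant is `[NH:2]=[CH2:3]`. The other is `[H]/N=[C:1](/N)[O:9]N`. The product is `[H]/N=[C:1](/N)[NH:2][CH2:3][O:9]N`, a single molecule. I read off the bonds. N2-C1 forms. C3-O9 forms. C1-O9 breaks. The drawn double bond C3-N2 drops to a single bond. The reacting atoms C1, N2, C3 and O9 form a ring of four atoms at the transition state. That much is plain from the drawing.

Now the reasoning toward the barrier. The forecaster reasoned that a four-centre arrangement would be costly. It thought that C1 would be a poor electrophile because its amino and imino neighbours would donate into it, but it was mistaken about the imino nitrogen, which pulls electron density from C1. It reasoned that C1 would give up part of its conjugation on pyramidalising. Against that, the forecaster argued that the lone pair on N2 should be free to attack C1. It thought the aminooxy group should be a reasonable leaving group and a good nucleophile. It weighed these two sides and guessed a barrier from them.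

Next the geometry. The forecaster pictured C1 as close to tetrahedral at the transition state, and it expected N2-C1 to be largely formed there. It expected the C3-O9 contact to be long still, while it pictured O9 swinging toward C3. The forecaster concluded that one advanced bond, one less advanced bond and an energy-releasing step should give a central transition state.

The saddle point and the energies are the RGD1 data set's: electronic energies at B3LYP-D3/TZVP in the gas phase, each side as the set optimised it, each molecule on its own. The set assigned the saddle point to this reaction with a trained classifier and reports no path followed from it at a DFT level. Bond orders (Wiberg, IAO basis) and IAO charges are ours, at B3LYP-D3(BJ)/def2-SVP on the set's geometries.

I take the geometry before the energies. I ask about the new carbon-nitrogen contact, and the optimised saddle point has N2-C1 measuring 1.99 Å at the transition state. The forecast of 1.55 Å for N2-C1 was 0.44 Å too short. I move to the oxygen. The same structure shows C3-O9 measuring 1.89 Å. For that contact, the forecast of 2.00 Å for C3-O9 was 0.11 Å too long, which counts as a hit. The breaking bond sits beside it: C3-O9 at the transition state, 1.89 Å, and C1-O9, 1.87 Å, are about the same.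

Lengths are one view. Bond orders are another. I check the two forming bonds: the bond order of N2-C1 at the transition state, 0.39, and that of C3-O9, 0.41, are about the same. The imine bond comes out with a C3-N2 bond order of 1.51 at the transition state. Then I ask how far each bond has come. N2-C1 has made 36% of its change in bond order, and C3-O9 has made 44% of its change in bond order. C1-O9 has made 57% of its change in bond order. Over the whole set, the three forming and breaking bonds have made 46% of their change in bond order on average. The calculation also gives a synchronicity of 0.87 at the transition state. On the look of the saddle point: the blind forecast that the transition state would be central holds: this is a central transition state.

Now the energies. I take the two sides. The product side comes with a reaction energy of -23.6 kcal/mol. The way back has a 69.8 kcal/mol reverse barrier above the product. That leaves the forward climb, which is a 46.2 kcal/mol barrier above the separate reactants. The blind forecast of 40.0 kcal/mol for the barrier was 6.2 kcal/mol too low.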